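Bonds first, as this step sets them out: `COc1ccc(C(=O)/C=C/c2cc(Br)[c:3]([Br:1])n2C)c(OC)c1.[Cu:5]<-1([N:6]2CCCC2=[O:2])<-[NH](CC[NH:4]1C)C>>[Cu:5]<-1([N:6]2CCCC2=[O:2])(<-[NH:4](C)CC[NH]1C)([c:3]1c(cc(/C=C/C(c2ccc(OC)cc2OC)=O)n1C)Br)[Br:1]`. As the drawing has it, Cu5-C3 and Cu5-Br1 form, and C3-Br1 breaks. The drawing shows an oxidative addition of an aryl halide to a neutral copper complex. The ligands on Cu5 at the start include dimethylethylenediamine and a deprotonated pyrrolidinone. The neural network potential OrbMol v2 produced both geometries and energies. N6 is the pyrrolidinone nitrogen on Cu5, O2 is the carbonyl oxygen of that ring, and H4 sits on a diamine nitrogen. C3 is a pyrrole carbon bonded to Br1 and to the ring nitrogen, which carries a methyl group. The carbon beside C3 holds a further bromine, and an enone ending in a dimethoxyphenyl group sits on the other ring carbon bonded to that nitrogen. The two drawn molecules lie together as one complex at the start. The aryl halide is not yet bound to Cu5 at the start, and its approach is part of the climb. All three points were computed with paired spins, as a singlet.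

The forecaster was given the structures, the type of step, the method and a remark on the start, and no number. The forecaster judged the metal fairly electron-rich, held by a strongly donating amide nitrogen and a neutral diamine, yet reluctant to give up electrons, and it expected a costly insertion. It reasoned that both donors pushed density into the metal and helped it attack the antibonding orbital of C3-Br1. It noted that an electron-rich pyrrole normally resisted this step, but judged that the neighbouring bromine and the enone pulled density away and weakened C3-Br1, while the ring nitrogen polarised C3. It expected the ring methyl and the ortho bromine to add some crowding at the metal, and it placed the barrier somewhat below that of a plain bromoarene, though still high. It pictured the final form as crowded and energetic, gaining Cu5-C3 and Cu5-Br1 but giving up a favourable closed-shell configuration, and it therefore expected an uphill step with only a modest way back. From that uphill course it reasoned that the saddle point came late, with Cu5-C3 almost formed and C3-Br1 well stretched.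

OrbMol v2 aims to copy ωB97M-V/def2-TZVPD, and a small network taught at this level on similar steps corrected the electronic energies. Zero-point energy is left out of the electronic energies. The scale is gas-phase electronic energy, from the starting minimum. The step needs a climb of 12.1 kcal/mol to the saddle point. The barrier is counted from one conformer and arrangement of the partners, and a lower one is not ruled out. Counted from the start, the final form is 5.8 kcal/mol higher, which leaves 6.3 kcal/mol for the reverse step. The guess for the barrier, 26.0 kcal/mol, ended up 13.9 kcal/mol too high. The forecast of 9.0 kcal/mol for end minus start was 3.2 kcal/mol too high.

Now the geometry, and what does the metal look like as it takes hold of the ring? At the top of the barrier Cu5-C3 is 2.04 Å, in the final form 1.88 Å. The guess for Cu5-C3 at the saddle point, 2.00 Å, came out 0.04 Å too short. And what about the bromine arriving on Cu5? At the top of the barrier Cu5-Br1 is 2.37 Å, in the final form 2.30 Å. How does the shape around the metal change on the way over? At the top of the barrier the angle C3-Cu5-Br1 is 58°, in the final form 83°. The angle N6-Cu5-C3 runs from 96° at the top of the barrier to 85° in the final form. What does the pyrrolidinone nitrogen do? Cu5-N6 is 1.98 Å at the top of the barrier and 1.91 Å in the final form. Do H4 and O2 stay together across the step? In the starting form the distance H4···O2 is 1.9 Å, at the top of the barrier 1.8 Å, in the final form 1.8 Å. Finally, what happens to the bond being broken? At the top of the barrier C3-Br1 is 2.16 Å; it is 1.86 Å in the starting form and 2.79 Å in the final form. For C3-Br1 in the transition structure the guess stood at 2.28 Å, 0.12 Å too long. At the end of this step one nitrogen of the chelating ligand is held only loosely by copper.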